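`[H]/[N:6]=[C:3](/OC)[C:2](C)(O)[O:5]C`

The bonds to be made and broken are read off the labelled atoms C2, C3, N6 and O5 in `[H]/[N:6]=[C:3](/OC)[C:2](C)(O)[O:5]C>>CO[C:3]1([O:5]C)[NH:6][C:2]1(C)O`. The class of this step gathers steps that start from one molecule, drawn from a public data set and recomputed at one level, in each of which, as here, a carbon-nitrogen bond forms, a carbon-oxygen bond forms, a carbon-oxygen bond breaks and a carbon-nitrogen double bond becomes a single bond. The class takes in which changing bonds share an atom and leaves out all else in a structure; in size the members go up to 9 non-hydrogen atoms. The reactant is an open chain in which C2 and C3 are joined by a single bond. C3 carries a methoxy group and a double bond to N6, and N6 bears one hydrogen. C2 carries a methyl group, a hydroxyl group and a second methoxy group, attached through O5. The two methoxy groups stand on neighbouring carbons, one on each. Two changes take place at C2: C2-O5 breaks, and C2-N6 forms. The oxygen O5 takes its methyl group along to C3, where C3-O5 forms, and C3-N6 drops to a single bond. At the saddle point C2, C3, N6 and O5 form a ring of four atoms. New in the product is a three-membered ring of C2, C3 and N6. In that ring C3 now bears two methoxy groups, C2 bears the methyl and hydroxyl groups, and N6 bears its hydrogen. Measured from the minimum at the reactant end of the path, the two barriers share one level, B3LYP-D3(BJ)/def2-SVP in the gas phase, which also gave geometries and harmonic frequencies; in this class one molecule passes through the saddle point. To the electronic barrier is added the change in zero-point energy, the energy that a molecule's vibrations keep even at absolute zero. This step's barrier goes from 63.2 kcal/mol in electronic energy to 60.2 kcal/mol with zero-point energy: by -3.0 kcal/mol. In the 64 steps counted for this class the median correction is -2.2 kcal/mol, four in five from -3.2 kcal/mol to -1.3 kcal/mol; this step's correction lies inside that range. The rule to carry over: electronic barrier less 2.2 kcal/mol gives the barrier with zero-point energy, within 1.0 kcal/mol for at least four in five counted steps. 63.2 kcal/mol less 2.2 kcal/mol leaves 61.0 kcal/mol; computed: 60.2 kcal/mol; the gap, 0.8 kcal/mol, lies inside the margin.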